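We begin at the reactant end of the path, where every bond still stands as drawn on the left of this scheme: `O=C(C(F)(F)F)[C:8]#[N+:3][S-:1].FC(F)(F)/[N:4]=[CH:5]/c1ccccc1>>O=C(C(F)(F)F)[C:8]1=[N:3][S:1][N:4](C(F)(F)F)[C@@H:5]1c1ccccc1`. Let us read the left side slowly. In the left-hand partner, C8 carries a carbonyl group, and that carbonyl in turn carries a trifluoromethyl group. C8 is triply bonded to N3, N3 bears a formal positive charge, and S1, at the end of the chain, bears a formal negative charge. In the right-hand partner, N4 carries a trifluoromethyl group and is doubly bonded to C5, and C5 carries one hydrogen and a phenyl ring. Now the right side of the scheme. The product is drawn neutral, with a five-membered ring made of one sulfur, two nitrogens and two carbons. The step drawn here, read from left to right, is a 1,3-dipolar cycloaddition of a nitrile sulfide to an imine. This way round is one of two ways in which these two partners could add; calculation alone does not settle which way such partners take in an experiment.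

Let us write down what has to change. Two bonds form, C8-C5 and S1-N4, and these two close the ring. C8-N3 is drawn triple on the left and double on the right. C5-N4 drops to a single bond. The carbonyl group and both trifluoromethyl groups stand on the same atoms on both sides of the scheme.

To follow these bonds along the path, we need two conventions on the board. The bond orders are of Wiberg's kind, in the IAO basis. The level is B3LYP-D3(BJ)/def2-SVP in the gas phase, the energies are given in electronic energy and a barrier is counted from the complex of the two partners, unless something else is named.

We put our eyes on the two pairs of atoms that the new bonds join, C8 with C5 and S1 with N4. 24% into the stretch of the path in which the bonds change, the electronic energy at B3LYP-D3(BJ)/def2-SVP in the gas phase stands at 10.9 kcal/mol above the complex of the two partners; C8-C5 is 2.29 Å long (bond order 0.15), S1-N4 is 2.74 Å long (0.11).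

Where does the transition state lie? The transition state comes at 42% of the stretch of the path in which the bonds change.

How high is that saddle point? The climb comes out as a 14.1 kcal/mol barrier above the complex of the two partners, in electronic energy at B3LYP-D3(BJ)/def2-SVP in the gas phase. Beside it stands a 14.5 kcal/mol barrier above the complex of the two partners, in electronic energy at ωB97M-V/def2-TZVP//B3LYP-D3(BJ)/def2-SVP in the gas phase.

Is this transition state early or late? Early or late is judged here by the bond orders: on average the two forming bonds have come 35% of their way at the transition state (early under 40%, late over 60%), which makes it early; the place on the way, in per cent of the stretch, is a second measure. Along the path the bonds change in one stage.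

We stay with C8 and C5, and with S1 and N4, and read them again on the other side of the saddle. 100% into the stretch of the path in which the bonds change, the electronic energy at B3LYP-D3(BJ)/def2-SVP in the gas phase stands at 13.7 kcal/mol below the complex of the two partners; C8-C5 is 1.55 Å long (bond order 0.93), S1-N4 is 1.95 Å long (0.82). At 100% of that stretch the path is not yet at its end: the energy there lies 6.2 kcal/mol above the minimum at the product end of the path. The calculation gives a -19.9 kcal/mol reaction energy between the minima at the two ends of the path, in electronic energy at B3LYP-D3(BJ)/def2-SVP in the gas phase. With the geometries unchanged, a better level, ωB97M-V/def2-TZVP, gives this step a reaction energy of -34.9 kcal/mol.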